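The question is how far along its path the saddle point of this step lies, how that goes with the reaction energy within its class and from class to class, and whether this step goes with its class. The groups at the reacting atoms can be read off the reaction as drawn: `CCC[CH2:6][CH2:3][O:9][C:5](C)=[O:4]>>CCC[CH:6]=[CH2:3].C[C:5](=[O:9])[OH:4]`. C3 is a methylene carbon: it carries two hydrogens, the ester oxygen O9 and C6. C6, next to it, is a methylene carbon as well: besides C3 it carries H6, one unnamed hydrogen and a propyl chain. The chain of five carbons is unbranched, and C3 stands at its end. O9 links C3 to C5, the carbonyl carbon of the acetate group. C5 carries a methyl group, the doubly bonded oxygen O4 and O9. On the left stands one molecule, pentyl acetate; the right side holds two, the terminal alkene pentene, `C=CCCC`, and acetic acid, `CC(=O)O`.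

As drawn, from left to right, this step is an ester pyrolysis (syn elimination of an acid from a carboxylic or carbonic ester).

The account of the step starts at H6. H6-C6 breaks and H6-O4 forms: the hydrogen passes from C6 to O4, the oxygen that carried only C5 in the reactant. C3-O9 breaks, which parts the chain of five carbons from the acetate group. C6-C3 rises to a double bond, and this is the alkene of pentene, with the propyl chain on C6 and two hydrogens on C3. At C5 the two oxygens trade roles. O9-C5 rises to a double bond, and C5-O4 drops to a single bond. O9, once bound to C3, is now the carbonyl oxygen of acetic acid, and O4, the carbonyl oxygen of the ester, is now its hydroxyl oxygen, bearing H6. The methyl group on C5 and the propyl chain on C6 stay as drawn. All six changes belong to the same step, and at its saddle point the reacting atoms C6, C3, O9, C5, O4 and H6 form a ring of six atoms.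

Counted from the minimum at the reactant end of the path, the energies are electronic, at B3LYP-D3(BJ)/def2-SVP in the gas phase; how far a bond has come is measured by the share made of its change in Wiberg bond order from end to end of the path. This step's barrier is 46.5 kcal/mol and its reaction energy +9.9 kcal/mol. At the saddle point H6-O4 measures 1.31 Å (bond order 0.36), H6-C6 measures 1.31 Å (bond order 0.46) and C3-O9 measures 2.00 Å (bond order 0.37). There the three forming and breaking bonds have come 53% of their way on the mean; in its class, 208 steps computed alike, the median is 53% and eight of ten lie between 50% and 55%: this step lies inside that span. Of these steps the half with a reaction energy of +8.8 kcal/mol or under has its saddle points at a median of 52%, the other half at 53%: within a point of each other: in this class the two halves do not part; this step is of the more uphill half. From class to class: of the 154 classes computed alike, the third whose median reaction energies are the most downhill (-108.0 kcal/mol to -35.0 kcal/mol) has its classes' saddle points at a median of 26%, the middle third 39%, the third at the uphill end (-10.0 kcal/mol to +38.3 kcal/mol) 51%; this step's class, at +8.8 kcal/mol, is of the last third; for related steps textbooks know this direction, the more downhill the earlier the saddle point, as the Hammond postulate. On a next step of this step's class allow for 3 points to either side of the class's median: eight of ten or more of its steps lie within that.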